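I start with what the drawing shows. The ring partner is `O=c1o[cH:8][cH:2][cH:3][cH:5]1`. Its C8 sits next to the ring oxygen, and C5 sits next to the carbonyl carbon. C2 and C3 lie between them. The open-chain partner is `C[C:4](C)=[CH:9]C#N`. Its C4 carries two methyl groups, and C9 carries the cyano group and one hydrogen.

Now the product, `C[C:4]1(C)[C@H:8]2OC(=O)[C@H:5]([CH:3]=[CH:2]2)[C@@H:9]1C#N`. C5-C9 forms. C8-C4 forms. So a new six-membered ring closes across the old one, and the lactone bridge stays in place. C3-C2 rises to a double bond. C9-C4 drops to a single bond, and so do C8-C2 and C5-C3.

That fixes the bond changes. How high is the saddle point? And what do I count it in, and from where?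

I need a convention to begin: energies are given in electronic energy at ωB97M-V/def2-TZVP//B3LYP-D3(BJ)/def2-SVP in the gas phase, unless something else is named, and a barrier is counted from the separated molecules. For the bare climb the calculation gives a barrier of 23.9 kcal/mol in electronic energy above the separated molecules at ωB97M-V/def2-TZVP//B3LYP-D3(BJ)/def2-SVP in the gas phase.

Next I walk through the kinds of energy, one at a time. By the calculation, going from electronic energy to electronic energy with zero-point energy raises the barrier by 1.5 kcal/mol. Then the thermal step: going from electronic energy to enthalpy moves the barrier by 0.7 kcal/mol, which counts as about the same. Then free energy, where the calculation gives a barrier of 39.5 kcal/mol in free energy (harmonic, 1 atm) above the separated molecules at ωB97M-V/def2-TZVP//B3LYP-D3(BJ)/def2-SVP in the gas phase.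

What about the soft vibrations? In the treatment after Grimme, each vibration's entropy is placed between that of a harmonic oscillator and that of a free rotor, closer to the rotor the softer the vibration is, while zero-point energy and enthalpy stay harmonic. With it the calculation gives a barrier of 39.8 kcal/mol in free energy (low modes after Grimme, 1 atm) above the separated molecules at ωB97M-V/def2-TZVP//B3LYP-D3(BJ)/def2-SVP in the gas phase.

Then the standard state. Here the calculation gives a barrier of 37.9 kcal/mol in free energy (low modes after Grimme, 1 M) above the separated molecules at ωB97M-V/def2-TZVP//B3LYP-D3(BJ)/def2-SVP in the gas phase.

Same saddle point throughout. Now I move the zero. For the other starting point the calculation gives a barrier of 32.3 kcal/mol in electronic energy above the complex of the two partners at ωB97M-V/def2-TZVP//B3LYP-D3(BJ)/def2-SVP in the gas phase. In free energy from that same zero it gives a barrier of 36.9 kcal/mol in free energy (harmonic, 1 atm) above the complex of the two partners at ωB97M-V/def2-TZVP//B3LYP-D3(BJ)/def2-SVP in the gas phase.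

How far apart do the two zeros lie at the level of the geometry? By the calculation, counted from the complex of the two partners the barrier in electronic energy at B3LYP-D3(BJ)/def2-SVP in the gas phase is 10.6 kcal/mol higher than counted from the separated molecules. The depth of the complex is no sharp number here: in a double-zeta basis close partners borrow each other's basis functions, and that lowers both the complex and the transition state by a few kcal/mol against the separated molecules.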